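`CC(C)(C)O[C:7]1=[CH:3][CH2:1][N:9]=[N:5][C@H:8]1C`

A tert-butoxy group stands on C7 and a methyl group stands on C8 in `CC(C)(C)O[C:7]1=[CH:3][CH2:1][N:9]=[N:5][C@H:8]1C>>CC(C)(C)O/[C:7](=[CH:8]\C)[CH:3]=[CH2:1].[N:5]#[N:9]`. C7 carries a double bond to C3, and its other ring neighbour is C8, the carbon that holds N5. C1 has no group beyond its hydrogens and links C3 to N9. N9-N5 is drawn as a double bond. Reading across the arrow, C8-N5 breaks and C1-N9 breaks. N9-N5 rises to a triple bond and leaves as dinitrogen. C8-C7 rises to a double bond, C3-C1 rises to a double bond, and C7-C3 drops to a single bond.

The step drawn here, read from left to right, is a retro-Diels-Alder loss of dinitrogen from a 3,6-dihydropyridazine to a diene.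

From these structures alone, the forecaster reasoned that the new nitrogen triple bond was worth far more than the two carbon-nitrogen bonds lost. The new carbon-carbon double bond should add to that gain, so the step should run downhill. The forecaster argued that the transition state would already enjoy part of the forming triple bond. The barrier should then stay under that of an all-carbon ring. Both groups were expected to help: the tert-butoxy group by stabilising the developing diene, and the methyl group by stabilising the new double bond at C8. Each should lower the barrier and make the reaction more exothermic.

Now the height of the climb. Barriers are counted from the reactant at its lowest located minimum; unless something else is named they are given in electronic energy, in the gas phase, at ωB97M-V/def2-TZVP//B3LYP-D3(BJ)/def2-SVP. The calculation gives a barrier in electronic energy above the reactant at its lowest located minimum at ωB97M-V/def2-TZVP//B3LYP-D3(BJ)/def2-SVP in the gas phase that comes to 13.6 kcal/mol. The blind forecast of 28.0 kcal/mol for the barrier in electronic energy above the reactant at its lowest located minimum at ωB97M-V/def2-TZVP//B3LYP-D3(BJ)/def2-SVP in the gas phase lies 14.4 kcal/mol over the calculated value.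

That figure is bare electronic energy, and other kinds of energy can be quoted for the same saddle point. The first correction brings a barrier in electronic energy with zero-point energy above the reactant at its lowest located minimum at ωB97M-V/def2-TZVP//B3LYP-D3(BJ)/def2-SVP in the gas phase that comes to 11.7 kcal/mol. One kind further on stands a barrier in enthalpy above the reactant at its lowest located minimum at ωB97M-V/def2-TZVP//B3LYP-D3(BJ)/def2-SVP in the gas phase that comes to 11.9 kcal/mol.

The quantity tied to how fast a step runs is the cost of carrying the starting material up to the transition state, with heat and entropy both counted in. Here the calculation has a barrier in free energy (harmonic, 1 atm) above the reactant at its lowest located minimum at ωB97M-V/def2-TZVP//B3LYP-D3(BJ)/def2-SVP in the gas phase that comes to 11.4 kcal/mol. Switching the standard state leads to a barrier in free energy (harmonic, 1 M) above the reactant at its lowest located minimum at ωB97M-V/def2-TZVP//B3LYP-D3(BJ)/def2-SVP in the gas phase that comes to 11.4 kcal/mol. Treating the low modes differently brings a barrier in free energy (low modes after Grimme, 1 atm) above the reactant at its lowest located minimum at ωB97M-V/def2-TZVP//B3LYP-D3(BJ)/def2-SVP in the gas phase that comes to 11.5 kcal/mol, and the molar standard state with that treatment brings a barrier in free energy (low modes after Grimme, 1 M) above the reactant at its lowest located minimum at ωB97M-V/def2-TZVP//B3LYP-D3(BJ)/def2-SVP in the gas phase that comes to 11.5 kcal/mol.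

Where does the count start? The minimum at the reactant end of the path is a starting point of its own, and from there the calculation has a barrier in electronic energy above the minimum at the reactant end of the path at ωB97M-V/def2-TZVP//B3LYP-D3(BJ)/def2-SVP in the gas phase that comes to 13.6 kcal/mol.

Where does the step lead? The path ends with a reaction energy of -36.1 kcal/mol in electronic energy between the minima at the two ends of the path at ωB97M-V/def2-TZVP//B3LYP-D3(BJ)/def2-SVP in the gas phase. The geometry level has a reaction energy of -32.1 kcal/mol in electronic energy between the minima at the two ends of the path at B3LYP-D3(BJ)/def2-SVP in the gas phase. The free products show a reaction energy of -35.0 kcal/mol in electronic energy between the separate, relaxed molecules of the two sides at ωB97M-V/def2-TZVP//B3LYP-D3(BJ)/def2-SVP in the gas phase. The blind forecast of -45.0 kcal/mol for the reaction energy in electronic energy between the separate, relaxed molecules of the two sides at ωB97M-V/def2-TZVP//B3LYP-D3(BJ)/def2-SVP in the gas phase lies 10.0 kcal/mol under the calculated value.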